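`O=[C:7]=[CH:1]F.CCC(C)=[C:9]=[O:5]`

Notes to self on this step. Two bonds have to form: C1-C9 and C7-O5. Nothing breaks outright. C1-C7 drops to a single bond, and C9-O5 drops to a single bond.

Start from the partners as drawn. In `O=[C:7]=[CH:1]F`, C1 carries the fluorine and one hydrogen, and C7 is bonded to C1 and to the oxygen of that molecule. In `CCC(C)=[C:9]=[O:5]`, C9 is double-bonded to O5 and to the carbon that bears the ethyl and methyl groups. The product `CC/C(C)=[C:9]1/[O:5][C:7](=O)[C@@H:1]1F` has a four-membered ring. C7 and C9 are linked through O5 on one side and through C1 on the other, so the ring closes. C9 keeps its double bond to the carbon with the ethyl and methyl groups, now outside the ring, and C7 keeps its carbonyl oxygen.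

The step drawn here, read from left to right, is a [2+2] cycloaddition of two ketenes to a 4-alkylidene beta-lactone (the diketene type).

What I want pinned down is what "the barrier" of this one saddle point actually is. How high is it? Counted from where? And how far does the number move when the energy is taken at other levels on the same geometries?

Convention for these notes: energies are given in electronic energy at ωB97M-V/def2-TZVP//B3LYP-D3(BJ)/def2-SVP in the gas phase, unless something else is named, and a barrier is counted from the separated molecules.

The saddle point then stands at a barrier of 14.3 kcal/mol in electronic energy above the separated molecules at ωB97M-V/def2-TZVP//B3LYP-D3(BJ)/def2-SVP in the gas phase. That count starts from `O=C=CF` and `CCC(C)=C=O` as two separate molecules. What does the count give from the other starting point? The same saddle point has a barrier of 17.1 kcal/mol in electronic energy above the complex of the two partners at ωB97M-V/def2-TZVP//B3LYP-D3(BJ)/def2-SVP in the gas phase.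

So: two zeros, one saddle point. How far apart do the two zeros lie at the level the geometries come from? Counted from the complex of the two partners the barrier in electronic energy at B3LYP-D3(BJ)/def2-SVP in the gas phase is 4.7 kcal/mol higher than counted from the separated molecules. Keep basis-set superposition in mind: with a double-zeta basis, partners that sit close use each other's basis functions, so the complex and the saddle point both come out a few kcal/mol too low relative to the separated molecules.

Now the second variable, the level of theory, with nothing moved in the structures. With the saddle point and the minima on both sides kept as optimised at B3LYP-D3(BJ)/def2-SVP, the barrier in electronic energy above the separated molecules in the gas phase comes to 11.9 kcal/mol at B3LYP-D3(BJ)/def2-SVP, 9.5 kcal/mol at B3LYP-D3(BJ)/6-31G(d), 16.2 kcal/mol at M06-2X/def2-TZVP, 16.4 kcal/mol at ωB97X-D/6-311+G(d,p) and 14.3 kcal/mol at ωB97M-V/def2-TZVP.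

Three of these can be read as shifts against the level of the geometries. First, in electronic energy in the gas phase, the change from B3LYP-D3(BJ)/def2-SVP to B3LYP-D3(BJ)/6-31G(d)//B3LYP-D3(BJ)/def2-SVP lowers the barrier, counted from the separated molecules, by 2.4 kcal/mol. Next, in electronic energy in the gas phase, the change from B3LYP-D3(BJ)/def2-SVP to M06-2X/def2-TZVP//B3LYP-D3(BJ)/def2-SVP raises the barrier, counted from the separated molecules, by 4.3 kcal/mol. Then, in electronic energy in the gas phase, the change from B3LYP-D3(BJ)/def2-SVP to ωB97X-D/6-311+G(d,p)//B3LYP-D3(BJ)/def2-SVP raises the barrier, counted from the separated molecules, by 4.4 kcal/mol.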